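As drawn, the reactant `[H]/N=C1\[N-:3][CH2:6][N+:9]1=C` is a ring of four atoms, two nitrogens and two carbons. N9 carries a formal positive charge and an exocyclic methylene group attached by a double bond. N3 carries a formal negative charge. The methylene carbon C6 is saturated and joins N3 to N9, while the other ring carbon bears an exocyclic imine group. The product `C=[N:9]C(=N)[N:3]=[CH2:6]` is an open chain without formal charges. To get there, C6-N9 breaks, and C6-N3 rises to a double bond. Nothing else in the drawn skeleton has to move.

The forecaster reasoned that the lone pair on the anionic N3 would push into the stretching bond. It reasoned that the cationic N9 would take up the departing electrons readily, so that both formal charges would be quenched by cleaving one bond. To the forecaster, the opening of the small ring added a further push toward the product. From this the forecaster expected a saddle point lying close to the reactant geometry, with the breaking bond stretched only somewhat beyond a single bond. The barrier should accordingly be small, the forecaster concluded.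

How long is the breaking bond at the saddle point? The optimised structures have C6-N9 measuring 1.50 Å at the reactant end of the path and C6-N9 measuring 1.85 Å at the transition state. On this distance, the forecast of 1.95 Å for C6-N9 was 0.10 Å too long, which counts as a hit. The reacting atoms form a ring of four atoms at the saddle point, and the mode that leads across it has a single imaginary frequency of 493i cm-1.

How far the electrons have moved is a separate question; for it, the bond orders are of Wiberg's kind, in the IAO basis and the charges are IAO charges, at B3LYP-D3(BJ)/def2-SVP. The calculation finds a bond order of 0.57 for C6-N9 at the transition state alongside a bond order of 1.31 for C6-N3. In terms of progress, C6-N9 has made 38% of its change in bond order. Along the whole course the path has a single stage, and the transition state is early. The nitrogen that is released can be followed through its charge: N9 with a charge of -0.01 e at the reactant end of the path becomes N9 with a charge of -0.12 e at the transition state. For the carbon it leaves, the corresponding values are C6 with a charge of -0.01 e at the reactant end of the path and C6 with a charge of 0.04 e at the transition state.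

There remains the cost of the step and its end point. For the energies, what follows is electronic energy at ωB97M-V/def2-TZVP on geometries from B3LYP-D3(BJ)/def2-SVP in the gas phase wherever nothing else is named, with each barrier counted from the minimum at the reactant end of the path. The ring opening ends with a -31.3 kcal/mol reaction energy in electronic energy between the minima at the two ends of the path at ωB97M-V/def2-TZVP//B3LYP-D3(BJ)/def2-SVP in the gas phase. The climb to the saddle point comes out as an 11.3 kcal/mol barrier in electronic energy above the minimum at the reactant end of the path at ωB97M-V/def2-TZVP//B3LYP-D3(BJ)/def2-SVP in the gas phase. The blind forecast of 7.0 kcal/mol for the barrier in electronic energy above the minimum at the reactant end of the path at ωB97M-V/def2-TZVP//B3LYP-D3(BJ)/def2-SVP in the gas phase was 4.3 kcal/mol too low.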